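Let us look at what sits around the reacting atoms as drawn: `N1C2(CCN(c3c4nc[nH]c4[n:6]cn3)CC2)CC[C@H](C1)C(N(C)C)=O.N(C([CH2:4][Cl:2])=O)C>>CN(C)C(=O)[C@H]1CNC2(CC1)CCN(c1nc[n+:6]([CH2:4]C(=O)NC)c3[nH]cnc13)CC2.[Cl-:2]`. C4 is a methylene carbon that carries Cl2 and the carbonyl carbon of a methylamide group. N6 is a ring nitrogen with no hydrogen on it. Its six-membered ring bears the nitrogen of a saturated ring as a substituent, and the fused five-membered ring holds a nitrogen with a hydrogen. Both reactants are neutral; on the product side N6 bears a positive charge and Cl2 stands as chloride. The change drawn is a halide displacement at carbon by a pyridine-type ring nitrogen. One bond forms, N6-C4, and one breaks, C4-Cl2.

What would we say from the structures alone? The forecaster expected the separation of charge from two neutral partners to raise the barrier. The forecaster reasoned that the carbonyl next to C4 should ease the displacement. It thought the amino group would donate electron density into the ring and make N6 a reasonably good nucleophile. It argued that part of the binding between the partners would be given up at the collinear arrangement. The forecaster expected a barrier from the balance of these effects. The forecaster reasoned that charge separation would need C4-Cl2 stretched well past its normal length at the transition state. It pictured N6-C4 as substantially formed and clearly longer than a finished bond.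

Now we turn to the computed structures. On the reactant side we read a C4-Cl2 distance of 1.78 Å at the start of the path, and on the product side we read an N6-C4 distance of 1.47 Å at the path's end. The saddle point has 1.95 Å for N6-C4 and 2.34 Å for C4-Cl2 at the saddle point, along with an angle N6-C4-Cl2 of 175° at the saddle point. For the forming bond, the blind forecast of 1.98 Å for N6-C4 in the transition state turned out 0.03 Å too long. The forecast of 2.32 Å for C4-Cl2 came out 0.02 Å too short.

How far has each bond changed at the transition state? GFN2-xTB provided both the charges and the Wiberg bond orders. The calculation gives N6-C4 with a bond order of 0.40 at the transition state and C4-Cl2 with a bond order of 0.45. Which partner gives electrons? The substrate has given up charge at the saddle point, and the chloroacetamide has taken up charge at the transition state.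

How high is the climb? Both geometries and energies come from the neural network potential OrbMol v2. The measure is gas-phase electronic energy, from the two partners' complex, where nothing else is named. The calculation arrives at a barrier of 32.6 kcal/mol. The blind forecast of 24.0 kcal/mol for the barrier lay 8.6 kcal/mol too low. One initial conformer stands behind the barrier. The potential was trained to match ωB97M-V in def2-TZVPD.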